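What sits on the reacting atoms, before anything is computed? In `Br[C:9]#[N+:2][O-:1]` a bromine stands on C9, C9 is bonded to N2, and N2 is bonded to O1. O1 carries the formal negative charge and N2 the formal positive one. In `CC(=O)N(C)[C:5](C)=[CH2:6]` the double bond runs from C5 to C6. C5 bears a methyl group and the nitrogen of an amide, and that nitrogen also holds a methyl and an acetyl group. C6 is a bare methylene end.

What has to be settled is which end meets which, as two pairings are open. The first is drawn as `Br[C:9]#[N+:2][O-:1].CC(=O)N(C)[C:5](C)=[CH2:6]>>CC(=O)N(C)[C@:5]1(C)[C:9](Br)=[N:2][O:1][CH2:6]1`, where C9-C5 and O1-C6 form to give `CC(=O)N(C)[C@@]1(C)CON=C1Br`; this is the substituted carbon at carbon path. The second is drawn as `Br[C:9]#[N+:2][O-:1].CC(=O)N(C)[C:5](C)=[CH2:6]>>CC(=O)N(C)[C@:5]1(C)[O:1][N:2]=[C:9](Br)[CH2:6]1`, where C9-C6 and O1-C5 form to give `CC(=O)N(C)[C@@:5]1(C)[CH2:6][C:9](Br)=[N:2][O:1]1`; this is the substituted carbon at oxygen path. Each product holds a new ring of five atoms. On each path two bonds form, C9-N2 drops from a triple to a double bond, and C5-C6 drops to a single bond.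

What would one predict from the drawings alone? The forecaster reasoned that C9 would be the electrophilic end of the dipole and O1 its electron-rich end. It reasoned that the amide nitrogen would push electron density onto C6 and that C6 would be the best partner for C9. The forecaster thought that positive character should gather on C5 and that C5 would be best matched with O1. The forecaster argued that the slim oxygen end should reach the substituted C5 with less repulsion, and that the bromine-bearing C9 would meet the open methylene. The forecaster expected that the path forming O1-C5 and C9-C6 would have the lower barrier, and it guessed a size for the gap.

Unless something else is named, an energy here is an electronic energy at ωB97M-V/def2-TZVP on geometries from B3LYP-D3(BJ)/def2-SVP in the gas phase and a barrier is counted from the separated molecules. The order of the two paths: the blind forecast that the substituted carbon at oxygen path would have the lower barrier holds: the barrier in electronic energy above the separated molecules at ωB97M-V/def2-TZVP//B3LYP-D3(BJ)/def2-SVP in the gas phase on the substituted carbon at oxygen path, 10.5 kcal/mol, is lower than that on the substituted carbon at carbon path, 15.7 kcal/mol. The blind forecast of 4.5 kcal/mol for the gap by which the substituted carbon at oxygen path would lie below the other, both barriers taken in electronic energy above the separated molecules at ωB97M-V/def2-TZVP//B3LYP-D3(BJ)/def2-SVP in the gas phase, came out 0.7 kcal/mol too small, which counts as a hit.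

A sceptic next asks what the bonds are doing at each saddle point. The bond orders are of Wiberg's kind, in the IAO basis and the charges are IAO charges, at B3LYP-D3(BJ)/def2-SVP. Start with the pairing of C9 and C5: C9-C5 stands at 28% of its change in bond order at the transition state of the substituted carbon at carbon path, and O1-C6 stands at 26% of its change in bond order. The other pairing shows this: C9-C6 stands at 26% of its change in bond order at the transition state of the substituted carbon at oxygen path, and O1-C5 stands at 12% of its change in bond order. Where does that place each saddle point on its path? The transition state is early in both paths.

Now the two paths side by side. The substituted carbon at oxygen path is favoured over the substituted carbon at carbon path, of the paths computed, and the barrier in electronic energy above the separated molecules at ωB97M-V/def2-TZVP//B3LYP-D3(BJ)/def2-SVP in the gas phase of the substituted carbon at carbon path lies 5.2 kcal/mol above that of the substituted carbon at oxygen path. Does the method behind the geometries give the same picture of the two barriers? The barrier in electronic energy above the separated molecules at B3LYP-D3(BJ)/def2-SVP in the gas phase on the substituted carbon at oxygen path, 4.5 kcal/mol, is lower than that on the substituted carbon at carbon path, 10.0 kcal/mol. And what of the two products? The reaction energy in electronic energy between the separate, relaxed molecules of the two sides at ωB97M-V/def2-TZVP//B3LYP-D3(BJ)/def2-SVP in the gas phase on the substituted carbon at carbon path, -53.1 kcal/mol, is higher than that on the substituted carbon at oxygen path, -61.4 kcal/mol.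

That leaves the charges at the two saddle points, beginning with the carbon that bears bromine: the charge on C9 at the transition state of the substituted carbon at carbon path, -0.14 e, is more negative than that at the transition state of the substituted carbon at oxygen path, -0.11 e. The pairing of C9 and C5 shows a charge of 0.12 e on C5 at the transition state of the substituted carbon at carbon path and a charge of -0.27 e on C6. The pairing of C9 and C6 shows a charge of 0.13 e on C5 at the transition state of the substituted carbon at oxygen path and a charge of -0.33 e on C6. The oxygen comes next: the charge on O1 at the transition state of the substituted carbon at oxygen path, -0.37 e, is more negative than that at the transition state of the substituted carbon at carbon path, -0.31 e. Does the charge on O1 go along with the barrier in this pair? In this pair the lower barrier in electronic energy above the separated molecules at ωB97M-V/def2-TZVP//B3LYP-D3(BJ)/def2-SVP in the gas phase goes with the more negative charge on O1 at the transition state.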